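A: How high is the barrier when this open chain closes to a ring, and how far does that number differ from one set of surroundings to another?

B: Start with the drawing: `CC(C)(C)/[N:5]=[C:3](\C)[N-:7][N+:9]#[C:2]C>>CC(C)(C)[n:5]1[c:2](C)[n:9][n:7][c:3]1C`. On the left side, N5 carries a tert-butyl group, C3 next to it carries a methyl group, and C2 at the other end of the chain carries a methyl group as well. Between C3 and C2 stand two nitrogen atoms, N7 and N9. Walk along the chain and you meet five atoms in a row: N5, C3, N7, N9, C2. The bond C3-N5 is drawn double, N7-C3 is drawn single, and C2-N9 is drawn triple. N7 bears a formal minus and N9 bears a formal plus, so the open chain is neutral overall.

Now look at the product, `C[c:3]1[n:7][n:9][c:2](C)[n:5]1C(C)(C)C`. It has a five-membered ring holding three nitrogen atoms and two carbon atoms. In that ring N5 stands between C2 and C3, and it still carries the tert-butyl group. So the two ends of the row join: C2-N5 forms, and it is the one new bond of the step. Nothing leaves and nothing comes in, so the open chain and the ring are isomers. The ring carries no formal charges. Written with alternating bonds, it has C2-N9 as a double bond, N7-C3 as a double bond and C3-N5 as a single bond. All of this happens within one molecule, so what remains to ask is how high the pass from the open chain to the ring lies.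

Energies are electronic, at B3LYP-D3(BJ)/def2-SVP; the barrier is counted from the minimum at the reactant end of the path; each number in a solvent rests on single points at the gas-phase geometries and is set against the gas phase; 0.5 kcal/mol or less counts as about the same. The calculation gives this ring closure a barrier of 3.9 kcal/mol in the gas phase. In the conductor-like model acetonitrile raises the barrier by 0.6 kcal/mol and toluene raises it by 0.3 kcal/mol: the second counts as about the same as in the gas phase. The methyl group on C2 stays in place through the step. In SMD acetonitrile raises the barrier by 0.7 kcal/mol and toluene raises it by 0.6 kcal/mol. Which of the two continuum models is used, the conductor-like one or SMD, moves the barrier by no more than 0.5 kcal/mol for either solvent. The tert-butyl group on N5 likewise stays in place. By charge is meant the IAO charge. The labelled atoms are C2, the carbon at the end of the chain with its methyl group; N9 and N7, the two inner nitrogen atoms; C3, the carbon bearing the other methyl group; and N5, the nitrogen bearing the tert-butyl group: at them C2-N5 forms, N7-C3 gains double-bond character, C2-N9 drops to a double bond, and C3-N5 drops to a single bond. Signs aside, the labelled atoms bear about as much charge at the transition state as at the reactant end of the path. Of every 100 steps computed alike whose labelled atoms bear about as much charge, signs aside, at the transition state, acetonitrile in the conductor-like model lowers the barrier in 46, leaves it about the same in 36 and raises it in 18: this step is one of the 18 with the higher barrier; in SMD acetonitrile raises this step's barrier.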